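Question: which atoms of the two molecules in this step are joined, which bonds are new and which are gone, and what does the step come to?

Read from the drawing `[Cl:1][C:7][Cl:6].COc1ccccc1C(C)(C)[C:4]#[CH:3]>>COc1ccccc1C(C)(C)[C:4]1=[CH:3][C@:7]1([Cl:1])[Cl:6]`, the carbon C7 carries two chlorine atoms, Cl1 and Cl6, while the alkyne carbons C3 and C4 differ at their ends: C3 bears a hydrogen, and C4 bears a quaternary carbon with two methyl groups and an ortho-methoxyphenyl ring.

As drawn, from left to right, this step is an addition of a singlet carbene to an alkyne (a cyclopropene forms).

The left side holds two separate molecules. The first, `[Cl:1][C:7][Cl:6]`, is dichlorocarbene, in which C7 has two bonds, one to each chlorine. The second, `[CH:3]#[C:4]C(C)(C)c1ccccc1OC`, is a terminal alkyne. The right side holds one molecule, `COc1ccccc1C(C)(C)[C:4]1=[CH:3][C:7]1([Cl:1])[Cl:6]`, and every atom of the two reactants reappears in it, with no by-product on that side. Its small ring has three members, all of them carbon. The new bonds are C7-C3 and C7-C4, two bonds in all, each joining the carbene carbon to one end of the former triple bond. No bond breaks. C3-C4 is a triple bond on the left and a double bond on the right. C7 has four bonds on the right, and Cl1 and Cl6 stand on it as a geminal pair.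

The geometries, the harmonic frequencies and the energies all come from one level, B3LYP-D3(BJ)/def2-SVP in the gas phase; in this class two molecules become one; for both reaction energies the reactant side's energy is taken off the product side's: a difference between the separate, relaxed molecules of the two sides. This step's reaction energy: -77.0 kcal/mol in electronic energy, -73.3 kcal/mol with zero-point energy; the correction is +3.7 kcal/mol. Joining two molecules into one turns part of their free motion into vibrations; each vibration holds zero-point energy even at absolute zero, and the product side carries more of that energy. Taking every class together, over 22,029 computed steps in which two molecules become one, none larger than 28 non-hydrogen atoms, the median of the corrections is +4.5 kcal/mol and four in five fall between +3.4 kcal/mol and +5.6 kcal/mol; without a class to go by, the estimate is the electronic reaction energy plus 4.5 kcal/mol, give or take 1.1 kcal/mol. That count is mostly of cycloadditions, though, and a whole class of any kind can lie outside its margin. The 239 steps counted for this class have their median correction at +3.7 kcal/mol, and four in five of the corrections lie between +3.4 kcal/mol and +3.9 kcal/mol; this step's own correction lies inside that range. To estimate the reaction energy with zero-point energy of a further step of this class, add 3.7 kcal/mol to its electronic reaction energy and allow 0.3 kcal/mol, that range's farthest reach from its median; such a margin covers the correction alone and says nothing of how accurate either reaction energy is. The coarser rule, worked on this step, gives -72.5 kcal/mol where the calculation has -73.3 kcal/mol: 0.8 kcal/mol apart, inside the coarser rule's margin of 1.1 kcal/mol. The class's rule on this step: -77.0 kcal/mol plus 3.7 kcal/mol gives -73.3 kcal/mol, which is the computed value to the tenth; of the two the class's rule lands nearer. On the same geometries the more reliable ωB97M-V/def2-TZVP gives this step an electronic reaction energy of -70.4 kcal/mol.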